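`N#C[c:9]1[cH:5][cH:6]o[cH:4]1.O=C/[CH:8]=[CH:3]/c1ccco1`

The ring where the bonds change has six atoms, C3, C8, C4, C9, C5 and C6, and the step as drawn is `N#C[c:9]1[cH:5][cH:6]o[cH:4]1.O=C/[CH:8]=[CH:3]/c1ccco1>>N#C[C:9]1=[CH:5][C@H:6]2O[C@@H:4]1[C@H:8](C=O)[C@H:3]2c1ccco1`. Reading the labels: C4 and C6 are the two carbons bonded to the ring oxygen of the first molecule, and C9 carries the cyano group. C3 and C8 are the alkene carbons of the second molecule; C8 carries the formyl group and C3 the furan ring. Two bonds form, C6-C3 and C4-C8. In the same step C5-C9 rises to a double bond, while C6-C5, C9-C4 and C3-C8 each drop to a single bond. The step drawn here, read from left to right, is a Diels-Alder reaction. The transition state is exo, with the formyl group s-cis to the C3-C8 double bond.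

Note to self: one saddle point, several correct numbers. How high is the climb to it? Which kind of energy is meant, and counted from where?

To fix terms, here the level is ωB97M-V/def2-TZVP//B3LYP-D3(BJ)/def2-SVP in the gas phase, energies are told in electronic energy and a barrier is measured from the separated molecules, save where something else is named. Bare electronic energy comes first: the step has a barrier that comes to 23.7 kcal/mol in electronic energy above the separated molecules at ωB97M-V/def2-TZVP//B3LYP-D3(BJ)/def2-SVP in the gas phase. With zero-point energy included, I get a barrier that comes to 24.5 kcal/mol in electronic energy with zero-point energy above the separated molecules at ωB97M-V/def2-TZVP//B3LYP-D3(BJ)/def2-SVP in the gas phase. The enthalpy of activation is the enthalpy of the transition state minus the enthalpy of the starting species. For this step that is a barrier that comes to 24.1 kcal/mol in enthalpy above the separated molecules at ωB97M-V/def2-TZVP//B3LYP-D3(BJ)/def2-SVP in the gas phase. Free energy is next: the harmonic treatment brings a barrier that comes to 37.7 kcal/mol in free energy (harmonic, 1 atm) above the separated molecules at ωB97M-V/def2-TZVP//B3LYP-D3(BJ)/def2-SVP in the gas phase. Treating the low modes after Grimme brings a barrier that comes to 38.6 kcal/mol in free energy (low modes after Grimme, 1 atm) above the separated molecules at ωB97M-V/def2-TZVP//B3LYP-D3(BJ)/def2-SVP in the gas phase. Then the standard state changes, and the harmonic treatment brings a barrier that comes to 35.8 kcal/mol in free energy (harmonic, 1 M) above the separated molecules at ωB97M-V/def2-TZVP//B3LYP-D3(BJ)/def2-SVP in the gas phase. With the low modes after Grimme, that same standard state brings a barrier that comes to 36.7 kcal/mol in free energy (low modes after Grimme, 1 M) above the separated molecules at ωB97M-V/def2-TZVP//B3LYP-D3(BJ)/def2-SVP in the gas phase.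

Now the zero of the count. The two partners also form a complex, and that complex is a second starting point. Counted from it, the step has a barrier that comes to 28.1 kcal/mol in electronic energy above the complex of the two partners at ωB97M-V/def2-TZVP//B3LYP-D3(BJ)/def2-SVP in the gas phase. In free energy, the same zero brings a barrier that comes to 30.9 kcal/mol in free energy (harmonic, 1 M) above the complex of the two partners at ωB97M-V/def2-TZVP//B3LYP-D3(BJ)/def2-SVP in the gas phase.

The distance between the two zeros has a figure of its own. For the record, counted from the complex of the two partners the barrier in electronic energy at B3LYP-D3(BJ)/def2-SVP in the gas phase is 7.2 kcal/mol higher than counted from the separated molecules. The depth of the complex is no sharp number here: in a double-zeta basis close partners borrow each other's basis functions, and that lowers both the complex and the transition state by a few kcal/mol against the separated molecules.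

Where does the step lead? The step has a reaction energy of 6.6 kcal/mol in electronic energy between the minima at the two ends of the path at B3LYP-D3(BJ)/def2-SVP in the gas phase. It has a reaction energy of -3.1 kcal/mol in electronic energy between the minima at the two ends of the path at ωB97M-V/def2-TZVP//B3LYP-D3(BJ)/def2-SVP in the gas phase.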